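The bonds to be broken and made are read from `C[C@H:7]1[CH:9]=[C:8](C2CCCC2)[CH2:5][C:3](=O)[O:2]1>>C/[CH:7]=[CH:9]/[C:8](C1CCCC1)=[CH2:5].O=[C:3]=[O:2]`: C5-C3 and C7-O2 break, while C5-C8, C9-C7 and O2-C3 each rise to a double bond and C8-C9 drops to a single bond. The reactant `C[C@H:7]1[CH:9]=[C:8](C2CCCC2)[CH2:5][C:3](=O)[O:2]1` has a six-membered ring closed through O2, with C3 carrying a second oxygen as its carbonyl group, a methyl group on C7 and a cyclopentyl group on C8. Cutting the ring at its two breaking bonds leaves two molecules. C3 and O2 leave as carbon dioxide, `O=C=O`, and C5, C8, C9 and C7 stay in the chain of the diene `[CH2:5]=[C:8](/[CH:9]=[CH:7]/C)C1CCCC1`, whose cyclopentyl group remains on C8 and whose methyl group remains on C7. The step drawn here, read from left to right, is a retro-hetero-Diels-Alder loss of carbon dioxide from a 3,6-dihydro-2-pyranone to a diene.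

The saddle point of this step and the minima on both sides were optimised at B3LYP-D3(BJ)/def2-SVP. Every other level named below is a single point on those geometries. The comparison covers this one saddle point, and it ranks no level. Three things are open. How high is the barrier at the level of the geometry? What do the other levels give for this saddle point? And how large is the difference between each of them and the level of the geometry?

As a convention, the level is B3LYP-D3(BJ)/def2-SVP in the gas phase and the energies are given in electronic energy, unless something else is named; a barrier is counted from the reactant at its lowest located minimum. The climb to the saddle point comes out as a barrier of 33.4 kcal/mol in electronic energy above the reactant at its lowest located minimum at B3LYP-D3(BJ)/def2-SVP in the gas phase. Next in line is a second functional on the same basis set, which yields a barrier of 38.4 kcal/mol in electronic energy above the reactant at its lowest located minimum at PBE0-D3(BJ)/def2-SVP//B3LYP-D3(BJ)/def2-SVP in the gas phase. The other basis set enters with the next single point, which returns a barrier of 38.7 kcal/mol in electronic energy above the reactant at its lowest located minimum at ωB97M-V/def2-TZVP//B3LYP-D3(BJ)/def2-SVP in the gas phase. The remaining single point brings a barrier of 37.8 kcal/mol in electronic energy above the reactant at its lowest located minimum at ωB97X-D/def2-TZVP//B3LYP-D3(BJ)/def2-SVP in the gas phase.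

Now the reaction energies, taken in the same order of levels. The calculation starts from a reaction energy in electronic energy between the separate, relaxed molecules of the two sides at B3LYP-D3(BJ)/def2-SVP in the gas phase that comes to 4.7 kcal/mol. The second functional yields a reaction energy in electronic energy between the separate, relaxed molecules of the two sides at PBE0-D3(BJ)/def2-SVP//B3LYP-D3(BJ)/def2-SVP in the gas phase that comes to 11.6 kcal/mol. The other basis set enters with a reaction energy in electronic energy between the separate, relaxed molecules of the two sides at ωB97M-V/def2-TZVP//B3LYP-D3(BJ)/def2-SVP in the gas phase that comes to 4.9 kcal/mol. The remaining single point brings a reaction energy in electronic energy between the separate, relaxed molecules of the two sides at ωB97X-D/def2-TZVP//B3LYP-D3(BJ)/def2-SVP in the gas phase that comes to 2.7 kcal/mol.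

That leaves the third question, which concerns the barrier alone. For the second functional on the original basis set, set against B3LYP-D3(BJ)/def2-SVP, PBE0-D3(BJ)/def2-SVP//B3LYP-D3(BJ)/def2-SVP raises the barrier, counted from the reactant at its lowest located minimum, by 5.0 kcal/mol, both in electronic energy in the gas phase. With the other basis set in play, set against B3LYP-D3(BJ)/def2-SVP, ωB97M-V/def2-TZVP//B3LYP-D3(BJ)/def2-SVP raises the barrier, counted from the reactant at its lowest located minimum, by 5.3 kcal/mol, both in electronic energy in the gas phase. For the remaining single point, set against B3LYP-D3(BJ)/def2-SVP, ωB97X-D/def2-TZVP//B3LYP-D3(BJ)/def2-SVP raises the barrier, counted from the reactant at its lowest located minimum, by 4.4 kcal/mol, both in electronic energy in the gas phase.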